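`CC(C)[C:4](C)=[C:7]=O.[CH2:6]=[O:2]`

Two bonds have to be made in this step: C4-C6 forms and C7-O2 forms. Two further bonds stay in place and change their order: C4-C7 drops to a single bond, and C6-O2 drops to a single bond. The whole change is written `CC(C)[C:4](C)=[C:7]=O.[CH2:6]=[O:2]>>CC(C)[C@@:4]1(C)[C:7](=O)[O:2][CH2:6]1`.

The four labelled atoms come from two small molecules. One is the ketene `CC(=C=O)C(C)C`, labelled `CC(C)[C:4](C)=[C:7]=O`, in which C4, C7 and a terminal oxygen form a chain of three atoms joined by two double bonds. C4 is the end carbon of this chain; it carries a methyl group and an isopropyl group and has no hydrogen. C7 is the central carbon and carries no substituent beyond its two double-bonded neighbours. The other molecule is formaldehyde, `C=O`, labelled `[CH2:6]=[O:2]`: C6 carries two hydrogens and is double-bonded to O2.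

The product `CC(C)[C@]1(C)COC1=O`, labelled `CC(C)[C@@:4]1(C)[C:7](=O)[O:2][CH2:6]1`, is a cyclic ester with a four-membered ring of three carbons and one oxygen. Going round the ring, C4 is bonded to C7, C7 to O2, O2 to C6, and C6 back to C4. Every heavy atom of the two starting molecules stays in this one product. The methyl and isopropyl groups remain on C4, which is now a ring carbon with four carbon neighbours and is drawn as a stereocentre of one configuration. C7 keeps the terminal oxygen of the ketene as its carbonyl oxygen and, with O2 as the ring oxygen, forms the ester group inside the ring. C6 remains a methylene carbon with its two hydrogens, placed in the ring between C4 and O2.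

For this reaction's class there is a card, counted over 32 reactions that we computed ourselves; as drawn, each is a [2+2] cycloaddition of a ketene with a carbonyl compound to a beta-lactone, and each has a path that joins its two ends; all of them pair a disubstituted ketene with an aliphatic aldehyde, and vary in the second group, beside methyl, on the ketene's end carbon and in the group on the aldehyde's carbonyl carbon. The level is ωB97M-V/def2-TZVP//B3LYP-D3(BJ)/def2-SVP in the gas phase, the energies are electronic, and a barrier counts from the separated molecules. The card's median barrier is 22.8 kcal/mol, and eight of ten of its barriers lie between 16.3 kcal/mol and 26.7 kcal/mol. The card's test on itself: each member is left out in turn and given the median of the others; the mean absolute error is 3.5 kcal/mol, and 25% of the estimates lie within two kcal/mol. The card's estimate for this reaction, made without it, comes to 22.8 kcal/mol. Its calculated barrier is 23.9 kcal/mol. That lies inside the span of the card's middle eight tenths. At 1.1 kcal/mol too low, the estimate's miss is smaller than the card's mean error of 3.5 kcal/mol. At the saddle point, for C4-C6 eight of ten of the card's reactions have 2.13 Å to 2.56 Å, the card estimates 2.35 Å, and the calculation gives 2.17 Å; for C7-O2 eight of ten of the card's reactions have 1.66 Å to 2.14 Å, the card estimates 1.84 Å, and the calculation gives 1.98 Å. By how far its bonds have changed, this is an early transition state.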